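`CC(C)(C)[S@@:5](=[O:3])[S:6][CH2:4]c1ccccc1F`

I start with what sits on the reacting atoms. S5 carries a tert-butyl group and O3. S6 is bonded to S5 and C4. C4 is a methylene carbon: it bears H4, a second hydrogen and a benzene ring with a fluorine in the ortho position. I write the step down: `CC(C)(C)[S@@:5](=[O:3])[S:6][CH2:4]c1ccccc1F>>CC(C)(C)[S:5][OH:3].Fc1ccccc1[CH:4]=[S:6]`. Now I read off the changes. O3 picks up H4, so H4-O3 forms. H4-C4 breaks. S6-S5 breaks. C4-S6 rises to a double bond, and S5-O3 drops to a single bond. The tert-butyl group leaves with S5, O3 and H4. The ring stays on C4, and so does S6.

The step drawn here, read from left to right, is a syn elimination of a thiosulfinate over five centres, giving a thiocarbonyl compound and a sulfenic acid.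

At the saddle point, H4, C4, S6, S5 and O3 form a ring of five atoms. That saddle point and the minima on both sides were optimised at B3LYP-D3(BJ)/def2-SVP, and I keep those geometries throughout. Every other level here is a single point on them. Two questions stand open. How high is the barrier at each level? How far apart are the numbers from one level to the next? I will set each level against the geometry's own level as I go.

The setting, unless another is named: electronic energy, B3LYP-D3(BJ)/def2-SVP, the gas phase, with a barrier measured from the reactant at its lowest located minimum. I begin with the geometry's own level. The calculation finds a barrier that comes to 15.1 kcal/mol in electronic energy above the reactant at its lowest located minimum at B3LYP-D3(BJ)/def2-SVP in the gas phase. For the whole step I have a reaction energy of 14.7 kcal/mol in electronic energy between the separate, relaxed molecules of the two sides at B3LYP-D3(BJ)/def2-SVP in the gas phase.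

Now I turn to M06-2X/6-311+G(d,p), a single point on those geometries. Here the saddle point carries a barrier that comes to 18.8 kcal/mol in electronic energy above the reactant at its lowest located minimum at M06-2X/6-311+G(d,p)//B3LYP-D3(BJ)/def2-SVP in the gas phase. The step as a whole comes with a reaction energy of 9.4 kcal/mol in electronic energy between the separate, relaxed molecules of the two sides at M06-2X/6-311+G(d,p)//B3LYP-D3(BJ)/def2-SVP in the gas phase. Set against B3LYP-D3(BJ)/def2-SVP, M06-2X/6-311+G(d,p)//B3LYP-D3(BJ)/def2-SVP raises the barrier, counted from the reactant at its lowest located minimum, by 3.7 kcal/mol; both barriers are in electronic energy in the gas phase.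

I keep the functional and change the basis set: M06-2X/def2-TZVP comes next. The saddle point now carries a barrier that comes to 22.7 kcal/mol in electronic energy above the reactant at its lowest located minimum at M06-2X/def2-TZVP//B3LYP-D3(BJ)/def2-SVP in the gas phase. For the whole step I write down a reaction energy of 16.9 kcal/mol in electronic energy between the separate, relaxed molecules of the two sides at M06-2X/def2-TZVP//B3LYP-D3(BJ)/def2-SVP in the gas phase. Set against B3LYP-D3(BJ)/def2-SVP, M06-2X/def2-TZVP//B3LYP-D3(BJ)/def2-SVP raises the barrier, counted from the reactant at its lowest located minimum, by 7.6 kcal/mol; both barriers are in electronic energy in the gas phase.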